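`C=C[C:7]#[N+:4][O-:8].CC(C)(C)[C:9]#[CH:2]>>C=C[c:7]1[n:4][o:8][cH:2][c:9]1C(C)(C)C`

`C=C[C:7]#[N+:4][O-:8].CO[C:9]#[CH:2]>>C=C[c:7]1[n:4][o:8][cH:2][c:9]1OC`

Each of the two reactions drawn here, read from left to right, is a 1,3-dipolar cycloaddition of a nitrile oxide to an alkyne.

Both reactions start from the same nitrile oxide, a chain of C7, N4 and O8 with a triple bond C7-N4, a formal positive charge on N4 and a formal negative charge on O8; a vinyl group stands on C7. The alkyne partner has a triple bond C9-C2 in both reactions, with a hydrogen on C2. In the tert-butyl member and the methoxy member alike, two bonds form, C7-C9 and O8-C2, and no bond breaks as drawn. C7-N4 and C9-C2, triple bonds in the reactants, stand as ring bonds in the product, and N4-O8 is a ring bond there too. The one group that is changed stands on C9, an atom of the new bond C7-C9. The tert-butyl member carries a tert-butyl group on C9, joined through its quaternary carbon; the methoxy member carries a methoxy group, joined through its oxygen. Each product is a neutral isoxazole, a five-membered ring running C7, N4, O8, C2, C9, with the vinyl group on C7, the hydrogen on C2 and the changed group on C9.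

The geometries come from B3LYP-D3(BJ)/def2-SVP for both levels; all barriers here are electronic energies in the gas phase; which barrier is the lower is said only for gaps over 1.0 kcal/mol; for either member a barrier is the height above the separated molecules.

For the tert-butyl member the barrier at M06-2X/def2-TZVP is 23.1 kcal/mol, for the methoxy member it is 19.1 kcal/mol; the gap is 4.0 kcal/mol, and the lower barrier is the methoxy member's.

The tert-butyl member comes to a barrier of 19.5 kcal/mol at ωB97M-V/def2-TZVP, the methoxy member to one of 16.0 kcal/mol: the two lie 3.5 kcal/mol apart, and the methoxy member has the lower barrier.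

The change from M06-2X/def2-TZVP to ωB97M-V/def2-TZVP moves the tert-butyl member's barrier by -3.6 kcal/mol and the methoxy member's by -3.1 kcal/mol; taken as the methoxy member's barrier less the tert-butyl member's, the gap is -4.0 kcal/mol at M06-2X/def2-TZVP and -3.5 kcal/mol at ωB97M-V/def2-TZVP, a move of 0.5 kcal/mol.

Over 182 counted pairs, made of 139 reactions of this class, a gap moves by 0.2 kcal/mol in the median where a barrier moves by 3.1 kcal/mol (sizes alone), and by 0.5 kcal/mol or less in eight pairs of ten; counted over the 95 pairs whose gap is called at M06-2X/def2-TZVP: the same order at ωB97M-V/def2-TZVP in 88, the other order in none, too close to call in 7; this pair is one of those counted.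

If a further pair of this class is in question, what the gap is at M06-2X/def2-TZVP serves as the estimate at ωB97M-V/def2-TZVP, and eight of ten stay within 0.5 kcal/mol of that; against a gap's 0.2 kcal/mol, a barrier's own median move is 3.1 kcal/mol: twice as much or more; the 0.5 kcal/mol comes from the spread of the gaps' moves and says nothing of the error of either level.

Here the gap moves by 0.5 kcal/mol, which is within the allowance of 0.5 kcal/mol; the pair's order holds: the methoxy member has the lower barrier at M06-2X/def2-TZVP and at ωB97M-V/def2-TZVP.

How often such an estimate holds was counted on some computed cases of the class; for further cases it may hold less often.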